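The cyanomethyl member: `N#CC[C@:5]1(c2ccccc2)[CH2:3][C:6](=O)[O:9]1>>N#CC[C:5](c1ccccc1)=[CH2:3].O=[C:6]=[O:9]`. The 4-bromophenyl member: `O=[C:6]1[CH2:3][C@@:5](c2ccccc2)(c2ccc(Br)cc2)[O:9]1>>O=[C:6]=[O:9].Brc1ccc([C:5](c2ccccc2)=[CH2:3])cc1`.

As drawn, from left to right, either reaction is a loss of carbon dioxide from a beta-lactone ([2+2] cycloreversion to an alkene).

What stays the same in the cyanomethyl member and the 4-bromophenyl member is the four-membered lactone ring and the phenyl group attached to it. Around that ring, C5 is bonded to C3 and to O9, O9 to C6, and C6 back to C3; C3 is a methylene carbon, and C6 is the carbonyl carbon, which carries one further oxygen outside the ring. In each reaction two ring bonds break, C3-C6 and C5-O9, and none forms. C3-C5 rises to a double bond, and O9-C6 rises to a double bond. The one group changed from member to member sits on C5, an atom that belongs both to a breaking bond and to a bond that rises to a double bond: a cyanomethyl group in the cyanomethyl member, a 4-bromophenyl group in the 4-bromophenyl member. In the cyanomethyl group a methylene carbon links C5 to the cyano group; in the 4-bromophenyl group a benzene ring links C5 to the bromine, which stands para to C5. C5 is a stereocentre in each reactant. The products are carbon dioxide, made up of C6, O9 and the carbonyl oxygen, and an alkene whose terminal methylene carbon is C3 and whose other alkene carbon, C5, carries the phenyl group and the changed group.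

The barriers are given in electronic energy, in the gas phase; both levels use one set of geometries, optimised at B3LYP-D3(BJ)/def2-SVP; both members' barriers are counted from the reactant at its lowest located minimum; a gap is called only where it is larger than 1.0 kcal/mol. For the cyanomethyl member the barrier at M06-2X/def2-TZVP is 40.5 kcal/mol, for the 4-bromophenyl member it is 34.6 kcal/mol, a gap of 5.9 kcal/mol with the 4-bromophenyl member as the lower. At ωB97M-V/def2-TZVP one finds a barrier of 40.3 kcal/mol for the cyanomethyl member and of 34.8 kcal/mol for the 4-bromophenyl member: the two lie 5.5 kcal/mol apart, and the 4-bromophenyl member has the lower barrier. With the change of level the cyanomethyl member's barrier moves by -0.2 kcal/mol and the 4-bromophenyl member's by +0.2 kcal/mol; the gap, the 4-bromophenyl member's barrier less the cyanomethyl member's, goes from -5.9 kcal/mol to -5.5 kcal/mol: a move of 0.4 kcal/mol. For the 196 pairs counted in this class, which 106 reactions make up, by size, the median move is 0.6 kcal/mol for a barrier and 0.3 kcal/mol for a gap, and eight gaps of ten move by 0.5 kcal/mol or less; among the 145 pairs with a called gap at M06-2X/def2-TZVP the order is the same at ωB97M-V/def2-TZVP for 139, the other way round for none and too close to call for 6; the count takes in this pair too. If a further pair of this class is in question, the gap at M06-2X/def2-TZVP carries over to ωB97M-V/def2-TZVP as it is, within 0.5 kcal/mol in eight cases of ten; a barrier by itself moves by 0.6 kcal/mol in the median, at least twice as far as a gap (0.3 kcal/mol); what is counted is what the change of level does to a pair's gap, not the error of either level. This pair's own move of the gap, 0.4 kcal/mol, lies within the 0.5 kcal/mol that covers eight cases of ten; the 4-bromophenyl member has the lower barrier at M06-2X/def2-TZVP and at ωB97M-V/def2-TZVP alike: the order holds.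

How often such an estimate holds was counted on some computed cases of the class; for further cases it may hold less often.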